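Which bonds change in `C[C:8]1=[CH:2][CH2:4][C@@H:1]1C>>C/[C:8]([CH:2]=[CH2:4])=[CH:1]\C`, and how high is the barrier of this step?

Let us start with the bonds that have to be made and broken. C4-C1 breaks, and that is the one bond lost outright. No bond forms between two atoms that were apart. C4-C2 rises to a double bond, C8-C1 rises to a double bond, and C2-C8 drops to a single bond.

The step drawn here, read from left to right, is an electrocyclic ring opening of a cyclobutene.

Now take the reactant atom by atom. It is a four-membered carbon ring, and going round it you meet C8, C2, C4 and C1 in that order, with C1 joined back to C8. The ring holds one double bond, C2-C8, and three single bonds, C2-C4, C4-C1 and C1-C8. C8 carries a methyl group and no hydrogen. C2 carries one hydrogen. C4 carries two hydrogens and no other group. C1 carries one hydrogen and a methyl group, and it is the one stereocentre of the molecule, with its configuration fixed in the drawing. The bond that breaks therefore joins a methylene carbon, C4, to a carbon with a methyl group, C1. The two methyl carbons carry no labels, and none of their bonds stands among those that change.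

What is new in the product is an open chain with two double bonds, C4-C2 and C8-C1, linked through C2-C8. C4 is a methylene end. The stereocentre at C1 is gone, and the drawing fixes the geometry of the new double bond instead: the methyl group on C1 stands on the same side as the methyl group on C8, across from the C2-C4 arm.

Gas phase, electronic energies, barriers from the reactant at its lowest located minimum; the geometries come from B3LYP-D3(BJ)/def2-SVP. This step's barrier is 34.8 kcal/mol at B3LYP-D3(BJ)/def2-SVP and 32.6 kcal/mol at B3LYP-D3(BJ)/def2-TZVP: it moves by -2.2 kcal/mol. Eight of ten of the 208 steps of its class computed alike show a move between -2.4 kcal/mol and -1.6 kcal/mol, with a median of -2.1 kcal/mol: this step lies inside that span. In eight of ten or more of these steps the class's median, added to the barrier at B3LYP-D3(BJ)/def2-SVP, gave the barrier at B3LYP-D3(BJ)/def2-TZVP to within 0.5 kcal/mol: on a next step of the class computed alike allow for that much. Tried on this step: 32.7 kcal/mol expected, 32.6 kcal/mol found at B3LYP-D3(BJ)/def2-TZVP: off by 0.1 kcal/mol, inside the allowance.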